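In `Fc1ccccc1[CH2:6][OH:9]`, C6 carries a benzene ring, O9 with its H9, and H6, and the fluorine stands on the ring carbon next to the one bearing C6. In `COC[C:1](C)=[O:8]`, the carbonyl carbon C1 carries a methyl group, a methoxymethyl group and O8.

The step as drawn is `Fc1ccccc1[CH2:6][OH:9].COC[C:1](C)=[O:8]>>Fc1ccccc1[CH:6]=[O:9].COC[C@@H:1](C)[OH:8]`. The step drawn here, read from left to right, is an uncatalysed transfer of two hydrogens from an alcohol to a carbonyl group. H6-C1 and H9-O8 form, while H6-C6 and O9-H9 break. C6-O9 rises to a double bond and C1-O8 drops to a single bond.

How high should the climb be? From the structures one would expect a passage with one hydrogen shared between two carbons and the other shared between two oxygens. The forecaster reasoned that this would be costly without a metal centre to hold the two oxygens and polarize the carbonyl.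

And the balance of the exchange? The forecaster reasoned that the ketone carbonyl would be stronger than the aldehyde carbonyl. It thought the secondary alcohol would gain back less than the ketone gave up. The forecaster expected conjugation of the new aldehyde with the fluorinated ring to compensate only in part. The exchange should lean uphill.

From here on, what follows is electronic energy at ωB97M-V/def2-TZVP on geometries from B3LYP-D3(BJ)/def2-SVP in the gas phase, with each barrier counted from the separated molecules, wherever nothing else is named. The calculation finds a 26.4 kcal/mol barrier in electronic energy above the separated molecules at ωB97M-V/def2-TZVP//B3LYP-D3(BJ)/def2-SVP in the gas phase. The blind forecast of 42.0 kcal/mol for the barrier in electronic energy above the separated molecules at ωB97M-V/def2-TZVP//B3LYP-D3(BJ)/def2-SVP in the gas phase proved 15.6 kcal/mol too high.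

From where is that barrier counted? Two partners can also start from the complex they form. From that start the saddle point stands at a 34.9 kcal/mol barrier in electronic energy above the complex of the two partners at ωB97M-V/def2-TZVP//B3LYP-D3(BJ)/def2-SVP in the gas phase. The same two zeros can be set side by side at the level of the geometries. Counted from the complex of the two partners the barrier in electronic energy at B3LYP-D3(BJ)/def2-SVP in the gas phase is 13.1 kcal/mol higher than counted from the separated molecules. Keep basis-set superposition in mind: with a double-zeta basis, partners that sit close use each other's basis functions, so the complex and the saddle point both come out a few kcal/mol too low relative to the separated molecules.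

What do other levels give on the same structures? In the calculation, on the geometries optimised at B3LYP-D3(BJ)/def2-SVP, the saddle point's and those of the minima on both sides, the barrier in electronic energy above the separated molecules in the gas phase comes to 16.7 kcal/mol at B3LYP-D3(BJ)/def2-SVP, 22.2 kcal/mol at B3LYP-D3(BJ)/def2-TZVP, 24.0 kcal/mol at M06-2X/6-31G(d), 19.3 kcal/mol at PBE0-D3(BJ)/def2-TZVP and 26.4 kcal/mol at ωB97M-V/def2-TZVP. In turn, set against B3LYP-D3(BJ)/def2-SVP, B3LYP-D3(BJ)/def2-TZVP//B3LYP-D3(BJ)/def2-SVP raises the barrier, counted from the separated molecules, by 5.5 kcal/mol; both barriers are in electronic energy in the gas phase. Next, set against B3LYP-D3(BJ)/def2-SVP, M06-2X/6-31G(d)//B3LYP-D3(BJ)/def2-SVP raises the barrier, counted from the separated molecules, by 7.3 kcal/mol; both barriers are in electronic energy in the gas phase. Last of these, set against B3LYP-D3(BJ)/def2-SVP, PBE0-D3(BJ)/def2-TZVP//B3LYP-D3(BJ)/def2-SVP raises the barrier, counted from the separated molecules, by 2.6 kcal/mol; both barriers are in electronic energy in the gas phase.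

The continuum models remain. Going from the gas phase to a conductor-like polarizable continuum model of acetonitrile at B3LYP-D3(BJ)/def2-SVP, in electronic energy, raises the barrier, counted from the separated molecules, by 2.8 kcal/mol; going from the gas phase to the SMD (solvation model based on density) continuum model of acetonitrile at B3LYP-D3(BJ)/def2-SVP, in electronic energy, raises the barrier, counted from the separated molecules, by 2.5 kcal/mol. Going from the gas phase to a conductor-like polarizable continuum model of toluene at B3LYP-D3(BJ)/def2-SVP, in electronic energy, raises the barrier, counted from the separated molecules, by 1.6 kcal/mol; going from the gas phase to the SMD (solvation model based on density) continuum model of toluene at B3LYP-D3(BJ)/def2-SVP, in electronic energy, raises the barrier, counted from the separated molecules, by 1.7 kcal/mol.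

Where does the step lead? It ends with a -1.1 kcal/mol reaction energy in electronic energy between the separate, relaxed molecules of the two sides at ωB97M-V/def2-TZVP//B3LYP-D3(BJ)/def2-SVP in the gas phase. The blind forecast of 4.0 kcal/mol for the reaction energy in electronic energy between the separate, relaxed molecules of the two sides at ωB97M-V/def2-TZVP//B3LYP-D3(BJ)/def2-SVP in the gas phase proved 5.1 kcal/mol too high. The path shows a 2.2 kcal/mol reaction energy in electronic energy between the minima at the two ends of the path at ωB97M-V/def2-TZVP//B3LYP-D3(BJ)/def2-SVP in the gas phase. It also carries a 0.5 kcal/mol reaction energy in electronic energy between the minima at the two ends of the path at B3LYP-D3(BJ)/def2-SVP in the gas phase.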